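`CCc1o[c:2]([C:7](N2CCN(c3cccc(Cl)c3)CC2)=[O:4])[c:1](-[c:5]2[cH:3]ccc[c:9]2[Cl:8])[n:10]1`

We start with what flanks the moving bond: a benzene ring on C5, and on C1 an oxazole ring, with an amide carbonyl at C2 whose nitrogen belongs to a piperazine ring that carries a further chlorinated benzene ring, all drawn here: `CCc1o[c:2]([C:7](N2CCN(c3cccc(Cl)c3)CC2)=[O:4])[c:1](-[c:5]2[cH:3]ccc[c:9]2[Cl:8])[n:10]1`. What happens here is a turn about the bond between two aromatic rings, through the flat form. Of the four atoms beside the axis, C9 bears a chlorine, C3 bears a hydrogen, C2 bears an acyl carbon and N10 is bare. The ethyl group sits on the oxazole carbon between the ring oxygen and N10, and the piperazine arm hangs off C7, both reaching away from the axis. OrbMol v2 (a neural network potential) yielded both geometries and energies. We hold the oxazole ring still on the board and swing the benzene ring past it. Which atom passes which as the rings line up? How near does the chlorine come to its partner, and how near does the carbonyl oxygen come to H3? Does the amide stay put or turn along? Does the axis itself change in length? What does the passage cost, and do the end forms lie level?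

In the flat form C9 lines up with N10, and C3 with C2. The twist of one ring against the other moves from about 60° through 5° at the saddle point to about 55°, and the torsion C9-C5-C1-C2 is -176° in the transition structure. Where C9 passes N10, the nearest approach is Cl8···N10 at 2.90 Å. At the transition state, where C3 meets C2, H3···O4 is down to 2.19 Å. A turn about C2-C7 comes with the motion. At the transition state C5-C1 stands at 1.48 Å; it is 1.47 Å in the first minimum and 1.47 Å in the second minimum. The potential was fitted to ωB97M-V with def2-TZVPD. The angle C5-C1-C2 runs from 127° through 130° in the transition state to 128°. Now the energies go up on the board, beside the geometry we have just sketched. Gas-phase electronic energy is meant, counted from the starting minimum, where nothing else is named. We write down a climb of 5.1 kcal/mol in electronic energy to the saddle point, and next to it we write a barrier of 6.3 kcal/mol in free energy at 298 K, low modes after Grimme. The barrier is that of a single initial conformer. End minus start comes to 0.8 kcal/mol in electronic energy, and the two count as level, and the free energy of the step at 298 K comes to 1.0 kcal/mol. The passage with C9 facing C2 was not computed.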